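What happens to the atoms in this step, and how far does its barrier depend on the calculation behind it?

Begin with the groups around the reacting atoms in `COc1cccc([C:2](=[CH2:9])[CH2:6][S@+:1](C)[CH2-:5])c1>>COc1cccc([C:2]([CH2:9][CH2:5][S:1]C)=[CH2:6])c1`. C2 carries a benzene ring with a methoxy group meta to the point of attachment, and it is joined by a double bond to the terminal methylene carbon C9 and by a single bond to the methylene carbon C6. C6 is bonded to the positively charged sulfur S1, which also bears a methyl group and the methylene carbon C5, drawn with the negative charge. As drawn, from left to right, this step is a [2,3]-sigmatropic rearrangement of an allylic sulfonium or ammonium ylide. One bond forms and one breaks: C9-C5 forms, joining the two methylene ends, and C6-S1 breaks. In the same step, C2-C6 rises to a double bond and C9-C2 drops to a single bond. At the saddle point the reacting atoms C9, C2, C6, S1 and C5 form a ring of five atoms. In the product, `[CH2:6]=[C:2]([CH2:9][CH2:5][S:1]C)c1cccc(OC)c1`, C9 bears C5, S1 is an uncharged sulfide sulfur, and C6 is the terminal methylene carbon on C2.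

Counted from the reactant at its lowest located minimum: electronic energies, gas phase, geometries from B3LYP-D3(BJ)/def2-SVP throughout. +1.1 kcal/mol: by so much this step's barrier moves from B3LYP-D3(BJ)/def2-SVP, 2.9 kcal/mol, to B3LYP-D3(BJ)/def2-TZVP, 4.0 kcal/mol. The moves of 67 steps computed alike in its class have the median +1.5 kcal/mol; eight of ten moves range from -0.1 kcal/mol to +2.3 kcal/mol: this step lies inside that span. The steps scatter around the class's median move, +1.5 kcal/mol, by more than its size, so mind the allowance first; take the barrier at B3LYP-D3(BJ)/def2-SVP of a next step computed alike and add the median of its class; the barrier at B3LYP-D3(BJ)/def2-TZVP should lie within 1.6 kcal/mol of that: eight of ten or more of the counted steps lay inside. The bare distance between this step's two barriers is 1.1 kcal/mol; with the median added the sum reads 4.4 kcal/mol and misses by 0.4 kcal/mol: within the allowance. This step is one of the 67 steps counted.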